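`FC(F)(F)[C:6]#[N+:3][O-:7].c1coc([C:4]#[N:9])n1`

All right, let us take this one slowly at the board. We have two bonds to make, C6-N9 and O7-C4, and none to break outright; here is the step: `FC(F)(F)[C:6]#[N+:3][O-:7].c1coc([C:4]#[N:9])n1>>FC(F)(F)[c:6]1[n:3][o:7][c:4](-c2ncco2)[n:9]1`. The step drawn here, read from left to right, is a 1,3-dipolar cycloaddition of a nitrile oxide to a nitrile.

On the left we have `[O-:7][N+:3]#[C:6]C(F)(F)F`. C6 carries the trifluoromethyl group and a triple bond to N3; N3 bears a formal plus charge, and O7, bound to N3, a formal minus charge. Its partner is `[N:9]#[C:4]c1ncco1`. There a five-membered ring with one oxygen and one nitrogen holds the cyano group, C4 triple-bonded to N9, on the ring carbon between those two heteroatoms.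

On the right, C6 is joined to N9 and O7 to C4, so a ring closes through C6, N3, O7, C4 and N9, five atoms in all. Three of these ring atoms, C6, N3 and O7, come from the left-hand molecule, and two, C4 and N9, from the cyano group. C6-N3 and N9-C4, triple on the left, are ring bonds on the right. The trifluoromethyl group stays on C6, and the other ring stays on C4.

Let us fix our terms. What follows is electronic energy at B3LYP-D3(BJ)/def2-SVP in the gas phase wherever nothing else is named, with each barrier counted from the complex of the two partners. By bond order is meant the Wiberg bond order in the IAO basis, by charge the IAO charge.

Now we walk the path from the reactant end. Where does the transition state lie? The transition state comes at 26% of the stretch of the path in which the bonds change.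

At that spot we look at C6 with N9 and O7 with C4: 26% into the stretch of the path in which the bonds change, the electronic energy at B3LYP-D3(BJ)/def2-SVP in the gas phase stands at 16.5 kcal/mol above the complex of the two partners; C6-N9 is 1.95 Å long (bond order 0.36), O7-C4 is 2.45 Å long (0.16).

How high is the barrier? The calculation gives a barrier of 16.5 kcal/mol in electronic energy above the complex of the two partners at B3LYP-D3(BJ)/def2-SVP in the gas phase. Beside it stands a barrier of 19.0 kcal/mol in electronic energy above the complex of the two partners at ωB97M-V/def2-TZVP//B3LYP-D3(BJ)/def2-SVP in the gas phase.

How far have the bond changes come at the transition state? Judged by how far the bond changes have come at the transition state, 21% on average (under 40% early, over 60% late), the transition state is early; the per cent of the stretch says where it lies on the way, which is another measure.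

The next thing to ask about is the pair of new bonds. Do C6-N9 and O7-C4 change together or one after the other? Along the path C6-N9 changes before O7-C4. C6-N9 reaches half of its change at 39% of the stretch of the path in which the bonds change, and O7-C4 reaches half of its change at 70% of that stretch. Along the path the bonds change in one stage.

We take the path on past the saddle point and keep our eyes on the same four atoms, C6, N9, O7 and C4. Once more C6-N9 and O7-C4: 76% into the stretch of the path in which the bonds change, the electronic energy at B3LYP-D3(BJ)/def2-SVP in the gas phase stands at 17.7 kcal/mol below the complex of the two partners; C6-N9 is 1.41 Å long (bond order 1.12), O7-C4 is 1.84 Å long (0.67).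

At 76% of that stretch the path is not yet at its end: the energy there lies 35.7 kcal/mol above the minimum at the product end of the path. For the step as drawn, the calculation gives a -53.4 kcal/mol reaction energy in electronic energy between the minima at the two ends of the path at B3LYP-D3(BJ)/def2-SVP in the gas phase.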